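`C[C:1]#[N+:5][CH2-:7].CC(=O)[C:4](C)=[CH2:8]>>CC(=O)[C@@:4]1(C)[C:1](C)=[N:5][CH2:7][CH2:8]1`

`C[C:1]#[N+:5][CH2-:7].CS[C:4](C)=[CH2:8]>>CS[C@:4]1(C)[C:1](C)=[N:5][CH2:7][CH2:8]1`

Taken from left to right as drawn, each of the two reactions is a 1,3-dipolar cycloaddition of a nitrile ylide to an alkene.

The acetyl member and the methylthio member differ at one position: the group on C4 is an acetyl group in the one and a methylthio group in the other. On the left-hand side of each reaction stand two molecules. One is the nitrile ylide, a chain of C1, N5 and C7 in which C1 carries a methyl group, N5 a formal positive charge and the methylene end C7 a formal negative charge. The other is an alkene whose double bond joins C4 to the terminal methylene carbon C8. The right-hand side of each reaction is one uncharged molecule with a five-membered ring. That ring runs from C4 through C1, N5, C7 and C8 back to C4. Two bonds are new on this side: C1-C4 and C7-C8. C4-C8 drops to a single bond, and the triple bond of the ylide stands as a double bond between C1 and N5. No link between atoms is gone altogether. The changed group sits directly on C4, an atom whose bonds change: on the left on a carbon of the double bond, on the right on the ring carbon bonded to C1 and C8. The acetyl group is attached through its carbonyl carbon, the methylthio group through sulfur.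

The four reaction energies are computed at B3LYP-D3(BJ)/def2-SVP for the gas phase; lower means more negative or less positive, and a lower member is named only where the two differ by more than 1.0 kcal/mol; right-hand side less left-hand side, taken between the separate, relaxed molecules of the two sides: that is either member's reaction energy; structures are not part of the comparison: reactants and products are those of B3LYP-D3(BJ)/def2-SVP, and so are the harmonic frequencies; the conditions behind a free energy are an ideal gas at 1 atm for each molecule, and 298.15 K; both reactions join two molecules into one; the entropy lost with the free motion of two molecules enters only the free energy, with a plus sign.

In electronic energy, -68.4 kcal/mol is computed as the reaction energy of the acetyl member, -72.7 kcal/mol as that of the methylthio member, so that the methylthio member lies 4.3 kcal/mol lower.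

In free energy the reaction energy of the acetyl member is -48.8 kcal/mol and that of the methylthio member -52.4 kcal/mol; the methylthio member's reaction energy is the lower of the two, by 3.6 kcal/mol.

On paper, the methylthio member's reaction forwards and the acetyl member's backwards add up to an exchange, whose energy is the methylthio member's reaction energy less the acetyl member's.

Between electronic energy and free energy the shifts in reaction energy are +19.6 kcal/mol for the acetyl member, +20.3 kcal/mol for the methylthio member: the difference goes from -4.3 kcal/mol to -3.6 kcal/mol, a change of 0.7 kcal/mol.

Within the class (328 counted pairs from 315 reactions), this change of the kind of energy shifts a reaction energy by 19.5 kcal/mol and the difference within a pair by 0.5 kcal/mol, median sizes; in eight pairs out of ten the difference changes by at most 0.9 kcal/mol; a lower member can be named in electronic energy in 225 pairs: in free energy the same member is lower in 198, the other in none, and the call is too close in 27; this pair was itself counted for the class.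

Looking ahead to the next pair of this class, take the difference in free energy to be its value in electronic energy: within 0.9 kcal/mol of that value eight times out of ten; the ranking is kept in 198 of 225 ranked pairs; one reaction energy alone shifts by 19.5 kcal/mol in the median, at least double the 0.5 kcal/mol of a difference; the counts compare one setting with the other and give no verdict on the harmonic treatment.

In this pair the difference changes by 0.7 kcal/mol, within the rule's 0.9 kcal/mol; the methylthio member stays the lower member, in electronic energy and in free energy.

How often such an estimate holds was counted on some computed cases of the class; for further cases it may hold less often.

With the geometries unchanged, a better level, ωB97M-V/def2-TZVP, gives electronic reaction energies of -75.5 kcal/mol for the acetyl member and -78.6 kcal/mol for the methylthio member.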